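`CCOc1cccc[c:3]1[N+:8]#[C-:7]`

Which bonds have to be made and broken among C3, C7 and N8 in `CCOc1cccc[c:3]1[N+:8]#[C-:7]>>CCOc1cccc[c:3]1[C:7]#[N:8]`?

As drawn, from left to right, this step is a rearrangement of an isocyanide to a nitrile.

Two bonds change: C3-C7 forms and C3-N8 breaks. Both belong to C3, which holds a nitrogen on the left of the arrow and a carbon on the right.

What is the starting molecule? It is a benzene ring with two substituents on neighbouring ring carbons. C3 carries the isocyanide group, and the ring carbon next to C3 carries an ethoxy group, an oxygen with an ethyl chain. The other four ring carbons each carry a hydrogen.

How are the atoms of the isocyanide group arranged? N8 stands between C3 and C7 and is joined to C7 by a triple bond. C7 is the terminal atom, bonded to N8 alone. As drawn, N8 has a formal positive charge and C7 a formal negative charge, and the molecule as a whole is neutral.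

What else sits at the reacting atoms? C3 has three neighbours: N8, the ring carbon with the ethoxy group, and a ring carbon with a hydrogen. C7 and N8 bear no hydrogen and no further substituent. The ethoxy group and the remaining ring atoms carry no labels, and none of their bonds changes.

What is new in the product `CCOc1cccc[c:3]1[C:7]#[N:8]`? C3 now bears C7, which is triply bonded to N8, and N8 is the terminal atom. This is a cyano group on the ring, and the formal charges are gone.

In this class one molecule passes through the saddle point; level, geometries and harmonic frequencies: B3LYP-D3(BJ)/def2-SVP; an ideal gas, 298.15 K, 1 atm; barriers count from the reactant at its lowest located minimum.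

From electronic to Gibbs free energy a barrier adds three changes: zero-point energy, thermal enthalpy, and entropy times minus the temperature.

This reaction's barrier: 44.0 kcal/mol in electronic energy, 42.7 kcal/mol in free energy; the correction is -1.3 kcal/mol.

192 reactions of the class are counted: their median correction is -1.5 kcal/mol, and four of five run from -1.9 kcal/mol to -1.3 kcal/mol; here it lies at the upper end of that range.

What to try on a further reaction of the class: take off 1.5 kcal/mol, allow a margin of 0.4 kcal/mol; at least four cases in five stayed inside that.

Here: 44.0 kcal/mol less 1.5 kcal/mol leaves 42.5 kcal/mol, against 42.7 kcal/mol computed: 0.2 kcal/mol apart, inside the margin.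

How often such an estimate holds was counted on some computed cases of the class; for further cases it may hold less often.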